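`C/[CH:4]=[C:2](/O)[CH:5](N)[CH2:3][NH2:6]`

A hydroxyl group sits on C2, a methyl group on C4 and an amino group on C5, next to the methylene carbon C3 that carries the amine nitrogen N6, in this step: `C/[CH:4]=[C:2](/O)[CH:5](N)[CH2:3][NH2:6]>>C[CH2:4]/[C:2](O)=[CH:5]/N.[NH:6]=[CH2:3]`. Sorted by what happens to the bonds, this step stands with steps that start from one molecule, from two public data sets, recomputed alike, in which likewise a carbon-hydrogen bond forms, a carbon-carbon bond breaks, a hydrogen-nitrogen bond breaks, a carbon-carbon single bond becomes a double bond, a carbon-nitrogen single bond becomes a double bond and a carbon-carbon double bond becomes a single bond. In the steps of one class the same bonds change and the same ones share an atom; the members have at most 10 non-hydrogen atoms.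

The one starting molecule is an open-chain enol. C2 and C4 share its double bond, and C4 bears one hydrogen besides its methyl group. C5 bears one hydrogen and links C2 to C3. N6 is a primary amine nitrogen, and H6 is one of its two hydrogens. H6 passes from nitrogen to carbon: N6-H6 breaks and C4-H6 forms. C5-C3 breaks, and this cuts the chain in two. C3-N6 rises to a double bond, C5-C2 rises to a double bond, and C2-C4 drops to a single bond. At the saddle point C4, C2, C5, C3, N6 and H6 form a ring of six atoms. Two molecules come out. One is an imine, with C3 as a methylene end double-bonded to N6, which now bears one hydrogen. The other is a new enol: its double bond joins C2 and C5, and C4 has become a methylene carbon between the methyl group and C2.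

On geometries from B3LYP-D3(BJ)/def2-SVP throughout: electronic energies in the gas phase, with barriers from the minimum at the reactant end of the path. At M06-2X/def2-TZVP this step's barrier is 49.9 kcal/mol, at ωB97M-V/def2-TZVP 51.4 kcal/mol: a move by +1.5 kcal/mol. The 62 steps of its class computed alike show +1.4 kcal/mol in the median for that change, eight of ten between -0.2 kcal/mol and +2.1 kcal/mol: this step lies inside that span. The class moves by +1.4 kcal/mol in the median, by less than its allowance; on a single step the median may help or not; for a next step of this class computed alike, add the class's median to its barrier at M06-2X/def2-TZVP and allow 1.6 kcal/mol either way for the barrier at ωB97M-V/def2-TZVP: eight of ten or more of the counted steps lay inside. If nothing is added, this step's barrier at M06-2X/def2-TZVP is 1.5 kcal/mol off the one at ωB97M-V/def2-TZVP; adding the median gives 51.3 kcal/mol and leaves 0.1 kcal/mol: within the allowance. This step is one of the 62 steps counted.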